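`COC(OC)[C:4]1([N+:6](=[O:7])[O-:9])CCC[CH2:5]1`

Two groups sit on C4 of the cyclopentane ring: a nitro group, bound through N6, and a dimethoxymethyl group. C4 carries no hydrogen. Its ring neighbour C5 is a methylene carbon, and one of the two hydrogens there is named H5. Within the nitro group, N6 bears the positive formal charge, O7 is drawn with a double bond to N6, and O9 is drawn with a single bond and bears the negative formal charge. The reaction as drawn is `COC(OC)[C:4]1([N+:6](=[O:7])[O-:9])CCC[CH2:5]1>>COC(OC)[C:4]1=[CH:5]CCC1.[N:6](=[O:7])[OH:9]`. As drawn, from left to right, this step is a five-centre loss of nitrous acid from a nitroalkane. Of the bonds drawn, C4-N6 breaks, H5-C5 breaks, and H5-O9 forms. The carbocycle of `COC(OC)[C:4]1=[CH:5]CCC1` is now a cyclopentene: C5-C4 rises to a double bond, C5 bears one hydrogen, and C4 has the dimethoxymethyl group as its sole substituent. The second product is nitrous acid, `[O:7]=[N:6][OH:9]`, in which the former H5 is bound to O9 and neither formal charge remains. Barriers from the reactant at its lowest located minimum, in electronic energy, in the gas phase, on geometries optimised at B3LYP-D3(BJ)/def2-SVP. This step's barrier is 42.1 kcal/mol at B3LYP-D3(BJ)/def2-SVP and 45.8 kcal/mol at ωB97M-V/def2-TZVP: it moves by +3.7 kcal/mol. The median move among 94 steps of its class computed alike is +3.1 kcal/mol; between +2.5 kcal/mol and +4.5 kcal/mol fall eight of ten moves: this step lies inside that span. Take what B3LYP-D3(BJ)/def2-SVP gives for the barrier of a next step computed alike, add the class's median, and the result estimates the ωB97M-V/def2-TZVP barrier within an allowance of 1.4 kcal/mol: in eight of ten cases or more a counted step stayed within the allowance. Taken as it is, this step's barrier at B3LYP-D3(BJ)/def2-SVP misses the one at ωB97M-V/def2-TZVP by 3.7 kcal/mol; counting the median in, the sum is 45.2 kcal/mol, the distance 0.6 kcal/mol: within the allowance. None of the 94 steps counted is this step.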